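Start with the groups on the reacting atoms, as the drawing shows them: `C/[N+:4]([CH2-:9])=[CH:6]/[C:8](C)=O.c1cc(C[C:3]#[CH:2])co1>>C[N:4]1[CH2:9][C:3](Cc2ccoc2)=[CH:2][C@@H:6]1[C:8](C)=O`. Take the left-hand partner. N4 carries a formal positive charge and a methyl group, and a double bond joins it to C6. C6 bears one hydrogen and an acetyl group, whose carbonyl carbon is C8. C9 is a methylene end with the formal negative charge. Now the right-hand partner. C2 is the terminal alkyne carbon with its hydrogen, and C3 carries a methylene linker to a furan ring. Which bonds must form? The new bonds are C6-C2 and C9-C3. The product holds a five-membered ring with one carbon-carbon double bond. As drawn, from left to right, this step is a 1,3-dipolar cycloaddition of an azomethine ylide to an alkyne.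

How high should the barrier be, judging from the structures alone? The forecaster reasoned that the acetyl group would stabilize the free ylide and make it less reactive. The forecaster judged the furylmethyl group to be a simple alkyl-type substituent that would leave the alkyne unactivated. Ylides of this type should still be very reactive dipoles, so the barrier should sit somewhat above that of a plain unstabilized ylide. And the reaction energy? The forecaster reasoned that two new carbon-carbon sigma bonds would outweigh the weak alkyne pi bond and the delocalized ylide bonding. That trade should run downhill, and the lost help of the acetyl group should trim it slightly.

Now you need a convention. Unless the sentence names something else, read every energy as electronic energy at ωB97M-V/def2-TZVP on geometries from B3LYP-D3(BJ)/def2-SVP in the gas phase and every barrier as measured from the separated molecules. For this saddle point the calculation finds a barrier of 5.3 kcal/mol in electronic energy above the separated molecules at ωB97M-V/def2-TZVP//B3LYP-D3(BJ)/def2-SVP in the gas phase. The blind forecast of 11.0 kcal/mol for the barrier in electronic energy above the separated molecules at ωB97M-V/def2-TZVP//B3LYP-D3(BJ)/def2-SVP in the gas phase proved 5.7 kcal/mol too high.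

Is that the only number you can quote for the barrier? Walk through the kinds of energy with me. The next kind brings you to a barrier of 6.3 kcal/mol in electronic energy with zero-point energy above the separated molecules at ωB97M-V/def2-TZVP//B3LYP-D3(BJ)/def2-SVP in the gas phase. The enthalpy of activation is the heat content of the saddle point minus that of the separated molecules, with the thermal motion of each counted in. For this kind you get a barrier of 6.0 kcal/mol in enthalpy above the separated molecules at ωB97M-V/def2-TZVP//B3LYP-D3(BJ)/def2-SVP in the gas phase. At B3LYP-D3(BJ)/def2-SVP in the gas phase, enthalpy in place of electronic energy moves the barrier, counted from the separated molecules, by 0.7 kcal/mol: the two values count as about the same.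

What happens with free energy? Here you meet a barrier of 18.9 kcal/mol in free energy (harmonic, 1 atm) above the separated molecules at ωB97M-V/def2-TZVP//B3LYP-D3(BJ)/def2-SVP in the gas phase. At B3LYP-D3(BJ)/def2-SVP in the gas phase, free energy (harmonic, 1 atm) in place of electronic energy raises the barrier, counted from the separated molecules, by 13.6 kcal/mol. Treat the low modes the other way and you arrive at a barrier of 20.1 kcal/mol in free energy (low modes after Grimme, 1 atm) above the separated molecules at ωB97M-V/def2-TZVP//B3LYP-D3(BJ)/def2-SVP in the gas phase. Change the standard state and the harmonic treatment gives a barrier of 17.0 kcal/mol in free energy (harmonic, 1 M) above the separated molecules at ωB97M-V/def2-TZVP//B3LYP-D3(BJ)/def2-SVP in the gas phase. The Grimme treatment then gives a barrier of 18.2 kcal/mol in free energy (low modes after Grimme, 1 M) above the separated molecules at ωB97M-V/def2-TZVP//B3LYP-D3(BJ)/def2-SVP in the gas phase.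

Where does the step lead? The path ends with a reaction energy of -59.4 kcal/mol in electronic energy between the minima at the two ends of the path at B3LYP-D3(BJ)/def2-SVP in the gas phase. The same path has a reaction energy of -63.4 kcal/mol in electronic energy between the minima at the two ends of the path at ωB97M-V/def2-TZVP//B3LYP-D3(BJ)/def2-SVP in the gas phase. The step also has a reaction energy of -72.7 kcal/mol in electronic energy between the separate, relaxed molecules of the two sides at ωB97M-V/def2-TZVP//B3LYP-D3(BJ)/def2-SVP in the gas phase. The blind forecast of -53.0 kcal/mol for the reaction energy in electronic energy between the separate, relaxed molecules of the two sides at ωB97M-V/def2-TZVP//B3LYP-D3(BJ)/def2-SVP in the gas phase proved 19.7 kcal/mol too high.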